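The forecaster saw the drawing of the step and the bonds that change, along with the level and the medium. The forecaster saw no number from the calculation. The drawing is this: `CC(=O)[CH:4]=[N+:9]=[N-:7].COC[C:3]1=[CH:6]CCC1>>COC[C@:3]12CCC[C@H:6]1[C@@H:4](C(C)=O)[N:9]=[N:7]2`.

The step drawn here, read from left to right, is a 1,3-dipolar cycloaddition of a diazo compound to an alkene. Partner A is `CC(=O)[CH:4]=[N+:9]=[N-:7]`, which bears C4, N7 and N9, and partner B is `COC[C:3]1=[CH:6]CCC1`, which bears C3 and C6.

Reading the drawing as a chemist would, C4 carries a hydrogen and the acetyl group, N9 is the middle nitrogen and N7 the end one. The double bond of partner B lies in a five-membered carbon ring. C3 bears the methoxymethyl group, and C6 bears a hydrogen. Two bonds form, C4-C6 and N7-C3. C3-C6 drops to a single bond, and C4-N9 drops to a single bond. The product carries a new five-membered ring fused to the old one, with its two nitrogens joined by a double bond.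

The forecaster reasoned that the ketone would draw density from C4 and help the diazo end react with this alkene. The forecaster expected C3 to be the awkward end, since a new quaternary centre would have to be built there. The forecaster judged the barrier by balancing the helpful ketone against the awkward alkene. The forecaster expected C4 to bond readily to the less substituted C6, while N7 would have to reach for C3 and should stay further off. The forecaster thought the step should release plenty of energy, since two new sigma bonds would replace a pi bond and the dipole. It reasoned that the transition state should come early, with both forming bonds long and N7-C3 the longer of the two.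

Now to the saddle point itself. The optimised structure has C4-C6 at 2.26 Å at the transition state, and the forecast of 2.22 Å for C4-C6 proved 0.04 Å too short, which counts as a hit. The same structure has N7-C3 at 2.21 Å, and the forecast of 2.50 Å for N7-C3 proved 0.29 Å too long. On the way to the product, these two bonds arrive at C4-C6 at 1.55 Å at the product end of the path and N7-C3 at 1.49 Å.

Lengths are one measure, and the bonding is another. Here by bond order is meant the Wiberg bond order in the IAO basis, by charge the IAO charge, at B3LYP-D3(BJ)/def2-SVP. The new bonds stand at a bond order of 0.34 for C4-C6 at the transition state and a bond order of 0.32 for N7-C3. The old bonds of the reacting atoms show a bond order of 1.22 for C4-N9, a bond order of 1.48 for C6-C3 and a bond order of 2.26 for N9-N7. At the transition state, C4-C6 and N7-C3 are about equally far along, with a synchronicity of 0.97 at the transition state. The two forming bonds have made 34% of their change in bond order on average at the transition state. As for where the saddle point stands along the path, the blind forecast that the transition state would be early holds: this is an early transition state. The path has a single stage.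

Turning to the orbitals of the two partners, the gap from the HOMO of partner B to the LUMO of partner A at B3LYP-D3(BJ)/def2-SVP, 4.4 eV, is smaller than the gap from the HOMO of partner A to the LUMO of partner B at B3LYP-D3(BJ)/def2-SVP, 7.2 eV.

What does it cost to reach this structure? For the energies, unless something else is named, barriers are counted from the complex of the two partners and given in enthalpy, in the gas phase, at M06-2X/def2-TZVP//B3LYP-D3(BJ)/def2-SVP. Each partner has to change shape, and the electronic distortion energy of partner B at B3LYP-D3(BJ)/def2-SVP in the gas phase, 8.7 kcal/mol, is smaller than that of partner A, 24.6 kcal/mol. Against that bill stands an electronic interaction energy of -18.9 kcal/mol between the two distorted partners at the transition state at B3LYP-D3(BJ)/def2-SVP in the gas phase. For the step as a whole, the calculation arrives at a -20.6 kcal/mol reaction energy in enthalpy between the minima at the two ends of the path at M06-2X/def2-TZVP//B3LYP-D3(BJ)/def2-SVP in the gas phase.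

That leaves the height of the barrier from the complex. Level after level on the same structures (the saddle point and the minima on both sides, from B3LYP-D3(BJ)/def2-SVP), the barrier in enthalpy above the complex of the two partners in the gas phase reads 20.3 kcal/mol at B3LYP-D3(BJ)/def2-SVP, 22.2 kcal/mol at B3LYP-D3(BJ)/def2-TZVP, 22.1 kcal/mol at M06-2X/6-31G(d), 21.0 kcal/mol at PBE0-D3(BJ)/def2-TZVP and 25.2 kcal/mol at M06-2X/def2-TZVP. The blind forecast of 22.0 kcal/mol for the barrier in enthalpy above the complex of the two partners at M06-2X/def2-TZVP//B3LYP-D3(BJ)/def2-SVP in the gas phase proved 3.2 kcal/mol too low.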